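`C[N+:7]([B-:6](F)(F)[CH2:1][CH:5]=[CH2:3])=[CH2:8]`

The bonds to be made and broken, C3-C8 and C1-B6 respectively, stand in the reaction as drawn: `C[N+:7]([B-:6](F)(F)[CH2:1][CH:5]=[CH2:3])=[CH2:8]>>C[N:7]([B:6](F)F)[CH2:8][CH2:3][CH:5]=[CH2:1]`. The step drawn here, read from left to right, is a transfer of the allyl group from boron to the imine carbon within the adduct of an allylborane with an imine, over a ring of six, giving an aminoborane. The reactant, `[CH2:3]=[CH:5][CH2:1][B-:6](F)(F)[N+:7](=[CH2:8])C`, is an uncharged molecule that carries two formal charges, minus on B6 and plus on N7. Its allyl group is attached to B6 through the methylene carbon C1; C5 is the middle carbon of that group, and C3 is the terminal methylene carbon of its double bond. B6 carries two fluorine atoms, and N7 carries a methyl group. C8 is a methylene carbon, joined to N7 by a double bond. The product, `[CH2:1]=[CH:5][CH2:3][CH2:8][N:7](C)[B:6](F)F`, bears no formal charges, and its nitrogen N7 carries a chain of four carbons that runs from C8 through C3 and C5 to C1. On the product side, C3-C8 is a new bond and C1-B6 is lost. C3-C5 drops to a single bond, C1-C5 rises to a double bond, and N7-C8 drops to a single bond. C1 is now the terminal methylene carbon of the chain, with no bond to boron. The geometries, the harmonic frequencies and the energies all come from one level, B3LYP-D3(BJ)/def2-SVP in the gas phase; in this class one molecule becomes another; for both reaction energies the reactant side's energy is taken off the product side's: a difference between the reactant and the product, each at its lowest located minimum; free energies are for ideal gases at 298.15 K, each species at 1 atm; the entropy term of a correction is minus that temperature times the change of entropy, so a loss of entropy gives it a plus sign. A correction of +1.4 kcal/mol leads from this step's reaction energy of -24.7 kcal/mol in electronic energy to -23.3 kcal/mol in free energy. This correction is made of +1.7 kcal/mol in zero-point energy and thermal enthalpy and -0.3 kcal/mol in the entropy term. Over all 17,607 computed steps in which one molecule becomes another, whatever their class, none larger than 26 non-hydrogen atoms, the median correction is +0.1 kcal/mol, four in five from -1.6 kcal/mol to +3.1 kcal/mol; without a class to go by, the rule by the count of molecules gives the estimate: the electronic reaction energy itself, with a margin of 3.0 kcal/mol. Within the class, over 192 counted steps, the correction has its median at +1.5 kcal/mol; +0.5 kcal/mol to +2.6 kcal/mol holds four of five; the step told here stands inside that range. To estimate the reaction energy in free energy of a further step of this class, add 1.5 kcal/mol to its electronic reaction energy and allow a margin of 1.1 kcal/mol (how far that range reaches from its median: at least four in five of the counted steps stay within that margin); a margin here is on the correction alone, not on the reaction energy's own accuracy; 1.1 kcal/mol on a median correction of 1.5 kcal/mol: more than half: what the class adds for a further step is the direction of the correction more than a number. This step by the count of molecules: -24.7 kcal/mol unchanged, against -23.3 kcal/mol from the calculation, a gap of 1.4 kcal/mol, inside the count's margin of 3.0 kcal/mol. The class's rule yields -24.7 kcal/mol plus 1.5 kcal/mol, that is -23.2 kcal/mol, and leaves 0.1 kcal/mol to the computed -23.3 kcal/mol: inside the class's margin of 1.1 kcal/mol; here the class's rule comes nearer.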